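Which bonds have to be made and broken in `c1ccc(C[C:6]#[CH:7])nc1.C[S:5][OH:9]>>C[S@@:5]([C:6](Cc1ccccn1)=[CH2:7])=[O:9]`?

C7-H9 and C6-S5 have to be made, and O9-H9 has to be broken. The step drawn here, read from left to right, is a syn addition of a sulfenic acid to an alkyne over five centres, giving the vinyl sulfoxide.

Take the alkyne on the left. It holds a pyridine ring of six atoms, one of them nitrogen, and the ring carbon beside that nitrogen carries a methylene group. This methylene group is bonded to C6, which is joined by a triple bond to C7. C7 is the terminal carbon and has one hydrogen of its own. The sulfenic acid has a methyl group on S5, and S5 is bonded to O9, which carries H9. H9 passes from O9 to C7, and S5 binds to C6. C7-C6, triple in the alkyne, is drawn double in the product. C7 is now a methylene end with two hydrogens, the former H9 among them, and C6 carries S5, C7 and the methylene group that leads to the ring. In the sulfoxide, S5 carries the methyl group, C6 and O9. Its bond to O9, single in the acid, is drawn double, and S5 is drawn as a stereocentre with one configuration.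

All barriers rest on electronic energies from B3LYP-D3(BJ)/def2-SVP; as its zero a barrier has the separated molecules; no structure was relaxed in a solvent model: each such model acts on the gas-phase geometries as they are. The barrier of this step is 5.4 kcal/mol in the gas phase, 8.1 kcal/mol in a conductor-like polarizable continuum model of acetonitrile: a change of +2.7 kcal/mol. With 338 steps of this class counted, the shift of the barrier has +3.0 kcal/mol as its median and +2.3 kcal/mol to +3.7 kcal/mol as the span of eight in ten; this step is one of the counted; it lies within that span. When a further step of the class is taken up, add 3.0 kcal/mol to the value in the gas phase, and the result estimates that step's barrier in the conductor-like model of acetonitrile; the margin that goes with the estimate is 0.7 kcal/mol, the farthest that the span runs from its median; the margin speaks of the shift alone and leaves open whether the continuum model is right. Carried out on this step, the rule gives 5.4 kcal/mol plus 3.0 kcal/mol, that is 8.4 kcal/mol; the calculation in the conductor-like model of acetonitrile gives 8.1 kcal/mol; the two lie 0.3 kcal/mol apart, inside the margin; the barrier in the gas phase, left as it is, lies 2.7 kcal/mol from the value computed in the conductor-like model of acetonitrile.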